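`Cl[C:7]1=[CH:9][CH:8]=[CH:4]C1.CCC[CH:3]=[O:2]>>CCC[C@@H:3]1[C@:7]2(Cl)C[C@@H:4]([CH:8]=[CH:9]2)[O:2]1`

`Cl[C:7]1=[CH:9][CH:8]=[CH:4]C1.FC(F)[CH:3]=[O:2]>>FC(F)[C@H:3]1[C@@:7]2(Cl)C[C@H:4]([CH:8]=[CH:9]2)[O:2]1`

One class holds both reactions shown: taken from left to right as drawn, either one is a hetero-Diels-Alder reaction of a diene with a heterodienophile.

Both members start from the same diene, `Cl[C:7]1=[CH:9][CH:8]=[CH:4]C1`: a five-membered carbon ring with chlorine on C7, double bonds C7-C9 and C8-C4, and an unlabelled methylene carbon joining C4 back to C7. Its partner on the left-hand side is an aldehyde, with carbonyl carbon C3 double-bonded to O2. Each right-hand side is a single bicyclic ether: `CCC[C@@H:3]1[C@:7]2(Cl)C[C@@H:4]([CH:8]=[CH:9]2)[O:2]1` for the propyl member and `FC(F)[C@H:3]1[C@@:7]2(Cl)C[C@H:4]([CH:8]=[CH:9]2)[O:2]1` for the difluoromethyl member.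

The bond changes are the same for both. The right-hand side has two new bonds, C7-C3 and C4-O2, which link C7 and C4 through a C3-O2 bridge. No bond between labelled atoms is gone altogether. C7-C9, C8-C4 and C3-O2 each drops to a single bond, and C9-C8 rises to a double bond.

The one changed group sits on C3, itself an atom whose bonds change. The propyl member carries a propyl group there, and the difluoromethyl member carries a difluoromethyl group. On the left-hand side, C3 is the carbonyl carbon bearing that group; on the right-hand side, the group is still on C3, now in the ring next to C7 and O2.

Reactants and products keep the structures optimised at B3LYP-D3(BJ)/def2-SVP, at whichever level their energy is computed; for both members the reaction energy is taken between the separate, relaxed molecules of the two sides, right-hand side less left-hand side; a difference of 1.0 kcal/mol or less is too close to call; above that, the lower reaction energy is the more negative or less positive one; what is compared throughout is the electronic reaction energy in the gas phase.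

The propyl member has a reaction energy of -1.0 kcal/mol at B3LYP/def2-SVP, the difluoromethyl member one of -7.9 kcal/mol; the two differ by 6.9 kcal/mol, with the difluoromethyl member the lower.

For the reaction energy at B3LYP-D3(BJ)/def2-SVP the calculation returns -8.8 kcal/mol for the propyl member and -15.3 kcal/mol for the difluoromethyl member; the two differ by 6.5 kcal/mol, with the difluoromethyl member the lower.

The difference, the difluoromethyl member's reaction energy less the propyl member's, is itself a reaction energy: that of a formal exchange, the difluoromethyl member's reaction run forwards and the propyl member's run backwards.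

The shifts from B3LYP/def2-SVP to B3LYP-D3(BJ)/def2-SVP are -7.8 kcal/mol (the propyl member) and -7.4 kcal/mol (the difluoromethyl member); the difference reads -6.9 kcal/mol at B3LYP/def2-SVP and -6.5 kcal/mol at B3LYP-D3(BJ)/def2-SVP and so changes by 0.4 kcal/mol.

The count for this class covers 1,499 pairs built from 1,358 reactions: this change of level shifts a reaction energy by 6.8 kcal/mol and the difference within a pair by 0.4 kcal/mol, median sizes; in eight pairs out of ten the difference changes by at most 1.3 kcal/mol; a lower member is named at B3LYP/def2-SVP in 1,148 pairs; at B3LYP-D3(BJ)/def2-SVP that member stays lower in 1,013, gives way in 6, and the call is too close in 129; this pair is one of the pairs counted for the class.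

On a further pair from this class, carry the difference at B3LYP/def2-SVP over unchanged; eight times out of ten the difference at B3LYP-D3(BJ)/def2-SVP lies within 1.3 kcal/mol of that; in 1,013 of the 1,148 ranked pairs the lower member stays the same; single reaction energies are shifted at least twice as much, 6.8 kcal/mol against 0.4 kcal/mol in the median; the counts compare one setting with the other and give no verdict on either level.

This pair: a change of 0.4 kcal/mol in the difference, within the 1.3 kcal/mol that covers eight pairs in ten; and the difluoromethyl member keeps the lower reaction energy from B3LYP/def2-SVP to B3LYP-D3(BJ)/def2-SVP.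

How often such an estimate holds was counted on some computed cases of the class; for further cases it may hold less often.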